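`FC(F)[C:1]#[N+:9][S-:3].C[C:8](C)=[CH:6]OC(F)(F)F>>C[C:8]1(C)[S:3][N:9]=[C:1](C(F)F)[C@H:6]1OC(F)(F)F`

`N#CC[C:1]#[N+:9][S-:3].C[C:8](C)=[CH:6]OC(F)(F)F>>C[C:8]1(C)[S:3][N:9]=[C:1](CC#N)[C@H:6]1OC(F)(F)F`

Each of the two reactions drawn here, read from left to right, is a 1,3-dipolar cycloaddition of a nitrile sulfide to an alkene.

The difluoromethyl member and the cyanomethyl member share the same alkene and the same changes in bonding. The alkene has its carbon-carbon double bond between C6 and C8. C8 carries two methyl groups; C6 carries one hydrogen and a trifluoromethoxy group, joined through oxygen. The other molecule in each reaction is a nitrile sulfide, a chain of three reacting atoms: C1 is triple-bonded to N9, and N9 is bonded to S3, drawn with a positive charge on N9 and a negative charge on S3.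

In both reactions two bonds form: C1-C6 joins the carbon end of the nitrile sulfide to the alkene carbon that bears oxygen, and S3-C8 joins its sulfur end to the alkene carbon with the two methyl groups. C6-C8 drops to a single bond. C1-N9 is drawn triple on the left and double on the right. As drawn, no bond breaks.

The one change is the group on C1. In the difluoromethyl member it is a carbon bearing two fluorines and a hydrogen; in the cyanomethyl member it is a methylene carrying a cyano group. In each case the group sits directly on C1, an atom that forms a new bond.

Each product is a neutral five-membered ring holding sulfur, nitrogen and three carbons. It runs from S3 through N9, C1, C6 and C8 back to S3.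

Gaps of 1.0 kcal/mol or less are left uncalled; the numbers compared are barriers at B3LYP-D3(BJ)/def2-SVP in the gas phase; both members' barriers are counted from the separated molecules; one set of geometries, from B3LYP-D3(BJ)/def2-SVP, serves both kinds of energy, and the harmonic frequencies come from there too; a free energy here means 298.15 K and an ideal gas at 1 atm for every molecule; at the saddle point the two molecules move as one: of two molecules' translation and rotation only one molecule's is left, and the free energy counts that loss where the electronic energy does not.

In electronic energy the barrier is 4.3 kcal/mol for the difluoromethyl member and 3.8 kcal/mol for the cyanomethyl member; at 0.5 kcal/mol apart the two are too close to call.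

In free energy the calculation gives 18.6 kcal/mol for the difluoromethyl member and 17.4 kcal/mol for the cyanomethyl member; the gap is 1.2 kcal/mol, and the lower barrier is the cyanomethyl member's.

From electronic energy to free energy the difluoromethyl member's barrier moves by +14.3 kcal/mol and the cyanomethyl member's by +13.6 kcal/mol; the cyanomethyl member's barrier less the difluoromethyl member's makes a gap of -0.5 kcal/mol before the change and of -1.2 kcal/mol after, a move of 0.7 kcal/mol.

With 522 pairs of 364 reactions of this class counted, a gap moves by 0.5 kcal/mol in the median where a barrier moves by 13.0 kcal/mol (sizes alone), and by 1.0 kcal/mol or less in eight pairs of ten; of the 284 pairs whose gap is called in electronic energy, the order is kept in free energy by 229, turned round by 1 and too close to call for 54; the count holds this pair too.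

Turning to a further pair of the class, the gap in electronic energy carries over to free energy as it is, within 1.0 kcal/mol in eight cases of ten; the barriers themselves move at least twice as far: 13.0 kcal/mol in the median against 0.5 kcal/mol; these numbers are on the change of the kind of energy alone, not on how true the harmonic treatment is.

Worked on this pair: a move of 0.7 kcal/mol, within the 1.0 kcal/mol that eight of ten keep; and an order that cannot be called in electronic energy is called in free energy: the lower barrier is the cyanomethyl member's.

How often such an estimate holds was counted on some computed cases of the class; for further cases it may hold less often.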